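`COC(=O)O[C:8]1=[CH:6][CH:5]=[CH:9][C@:4]1(C)[C:3](=O)OC`

Two neighbouring carbons of a five-membered ring, C4 and C8, carry the ester and carbonate groups of `COC(=O)O[C:8]1=[CH:6][CH:5]=[CH:9][C@:4]1(C)[C:3](=O)OC>>COC(=O)O[C@@:8]1([C:3](=O)OC)[CH:6]=[CH:5][CH:9]=[C:4]1C`. The step drawn here, read from left to right, is a [1,5]-sigmatropic shift of an acyl group around a cyclopentadiene ring.

What stands on C4 in the reactant? It is the saturated carbon of the ring, a stereocentre with four carbon neighbours: the ring atoms C8 and C9, a methyl group, and C3, the carbonyl carbon of a methyl ester group.

And on C8? This ring carbon bears the oxygen of a methyl carbonate group and is joined to C6 by a double bond. The ring's other double bond is C5-C9, and C6, C5 and C9 each bear one hydrogen.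

Which single bonds are exchanged at C3? C3-C4 breaks and C3-C8 forms.

What becomes of the ring's double bonds? C8-C6 drops to a single bond, C5-C9 drops to a single bond, C6-C5 rises to a double bond, and C4-C9 rises to a double bond.

What is new in the product, `COC(=O)O[C@@:8]1([C:3](=O)OC)[CH:6]=[CH:5][CH:9]=[C:4]1C`? C8 is now the saturated ring carbon, a stereocentre bearing both the ester group and the carbonate oxygen, and C4 bears the methyl group on a ring double bond.

One level throughout, B3LYP-D3(BJ)/def2-SVP, gas phase, geometries and harmonic frequencies included; in this class one molecule passes through the saddle point; each barrier is taken from the reactant at its lowest located minimum. To the electronic barrier is added the change in zero-point energy, the energy that a molecule's vibrations keep even at absolute zero. The correction of -1.5 kcal/mol carries this step's electronic barrier, 30.2 kcal/mol, to the barrier with zero-point energy, 28.7 kcal/mol. Four in five of 222 counted steps of the class show a correction from -1.5 kcal/mol to -0.9 kcal/mol, median -1.3 kcal/mol; this step's correction lies at the lower end of that range. Take 1.3 kcal/mol off a further step's electronic barrier to estimate its barrier with zero-point energy; of the class's counted steps at least four in five lay within the margin, 0.4 kcal/mol. Here: 28.9 kcal/mol with the median correction, 28.7 kcal/mol by the calculation: 0.2 kcal/mol apart, inside the margin.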